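Notes on this step, for later. The forecaster saw the structures, the bonds that change, the level, the medium and what was asked, and it saw no number from the calculation. The step as drawn: `CC(=O)O[CH2:4][C:5]1([Se@@:7](C)=[O:6])CCC1>>CC(=O)O[CH:4]=[C:5]1CCC1.C[Se:7][OH:6]`.

The step drawn here, read from left to right, is a selenoxide syn elimination.

The left side holds a four-membered ring of carbons. One ring carbon, C5, carries Se7, and Se7 carries O6 and a methyl group. C4 stands next to C5, outside the ring, and carries H4, a second hydrogen and an oxygen of the ester group. Reading across to the right side: H4-O6 forms, H4-C4 breaks, C5-Se7 breaks, O6-Se7 drops to a single bond, and C4-C5 rises to a double bond. One molecule goes in and two come out.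

From these structures the forecaster pictured O6 swinging toward H4 and taking it from C4 in one cyclic motion. It expected the carbon-selenium bond to stretch and break during that same motion. It reasoned that a tertiary carbon like C5 should let go of selenium readily. It thought that a double bond placed on a four-membered ring should push the barrier up slightly. It argued, probably mistakenly, that the ester oxygen on C4 would make H4 less acidic in the sense needed here; in fact such an oxygen withdraws electrons inductively, which tends to make that hydrogen more acidic. On the forecaster's premise, that oxygen should push the barrier up as well. The forecaster expected conjugation in the product to make the step exergonic. It judged that these opposing pulls would leave the transition state near the middle, neither early nor late. It guessed one figure for the barrier and one length each for the carbon-hydrogen and carbon-selenium bonds at the saddle point.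

On to the calculation. The setting, unless another is named: free energy (low modes after Grimme, 1 M), ωB97M-V/def2-TZVP//B3LYP-D3(BJ)/def2-SVP, the gas phase, with a barrier measured from the reactant at its lowest located minimum. The path runs in one stage, and the saddle point has a single imaginary frequency of 1268i cm-1. For the step as a whole the calculation gives a -11.1 kcal/mol reaction energy in free energy (low modes after Grimme, 1 M) between the separate, relaxed molecules of the two sides at ωB97M-V/def2-TZVP//B3LYP-D3(BJ)/def2-SVP in the gas phase.

How high is the climb? It comes out as a 25.5 kcal/mol barrier in free energy (low modes after Grimme, 1 M) above the reactant at its lowest located minimum at ωB97M-V/def2-TZVP//B3LYP-D3(BJ)/def2-SVP in the gas phase. The blind forecast of 25.0 kcal/mol for the barrier in free energy (low modes after Grimme, 1 M) above the reactant at its lowest located minimum at ωB97M-V/def2-TZVP//B3LYP-D3(BJ)/def2-SVP in the gas phase came out 0.5 kcal/mol too low, which counts as a hit.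

How far has the hydrogen moved off its carbon? The path starts with H4-C4 measuring 1.11 Å at the reactant end of the path and reaches H4-C4 measuring 1.35 Å at the transition state. The forecast of 1.35 Å for H4-C4 came out exactly right, which counts as a hit. The receiving oxygen stands at H4-O6 measuring 1.25 Å, and the path ends with H4-O6 measuring 0.98 Å at the product end of the path.

And the leaving selenium? The optimised structures have C5-Se7 measuring 2.07 Å at the reactant end of the path, and then C5-Se7 measuring 2.51 Å at the transition state. The forecast of 2.25 Å for C5-Se7 came out 0.26 Å too short. The saddle point also has an angle H4-C4-C5-Se7 of 12° at the transition state.

What does the imaginary mode move? H4-O6 makes up 50% of the stretching of the three forming and breaking bonds in the imaginary mode, H4-C4 makes up 50% of the stretching of the three forming and breaking bonds in the imaginary mode, and C5-Se7 makes up 0% of the stretching of the three forming and breaking bonds in the imaginary mode.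

Now the electrons. By bond order is meant the Wiberg bond order in the IAO basis, by charge the IAO charge, at B3LYP-D3(BJ)/def2-SVP. For the selenium there is a charge of 1.09 e on Se7 at the reactant end of the path, then a charge of 0.73 e on Se7 at the transition state. For its oxygen there is a charge of -0.87 e on O6 at the reactant end of the path, then a charge of -0.71 e on O6 at the transition state. For the migrating hydrogen there is a charge of 0.16 e on H4 at the reactant end of the path, then a charge of 0.23 e on H4 at the transition state. For the ring carbon there is a charge of -0.12 e on C5 at the reactant end of the path, then a charge of 0.01 e on C5 at the transition state.

The bonds that carry the change appear at the saddle point as H4-O6 with a bond order of 0.43, H4-C4 with a bond order of 0.47 and C5-Se7 with a bond order of 0.42. The bond order of H4-C4 at the transition state, 0.47, and that of C5-Se7, 0.42, are about the same. The link between the two carbons appears as C4-C5 with a bond order of 1.29 at the transition state.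

How far have the bonds come at the saddle point? H4-O6 has made 52% of its change in bond order, H4-C4 has made 48% of its change in bond order, and C5-Se7 has made 45% of its change in bond order. The three forming and breaking bonds have made 48% of their change in bond order on average, with a synchronicity of 0.96 at the transition state. The blind forecast that the transition state would be central holds: this is a central transition state.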